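How high is the barrier of this step, and how much does the number differ from one level of theory to the next?

Start with the ring of atoms in which the bonds change, and with the reaction as drawn: `Clc1ccc([N:1]=[N+:4]=[N-:6])cc1.COB(OC)[CH:7]=[CH2:9]>>COB(OC)[C@H:7]1[N:6]=[N:4][N:1](c2ccc(Cl)cc2)[CH2:9]1`. At the saddle point the reacting atoms N1, N4, N6, C7 and C9 form a ring of five atoms. Now read the labels off the structures. N1 is the azide nitrogen that carries the chlorinated benzene ring, N6 is the nitrogen at the other end of the azide, C7 is the alkene carbon that carries boron with its two methoxy groups, and C9 is the methylene end. N1-C9 forms and N6-C7 forms, so two new bonds close the ring of the product. C9-C7 drops to a single bond, and N1-N4 drops to a single bond. As drawn, from left to right, this step is a 1,3-dipolar cycloaddition of an azide to an alkene.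

The saddle point and the minima on both sides were optimised at B3LYP-D3(BJ)/def2-SVP, and each other level here is a single point on those structures. A barrier is always a barrier at some level. So how high does the saddle point stand above the two separated molecules, what is the reaction energy, and how far do these numbers differ when the level changes?

What follows is electronic energy at B3LYP-D3(BJ)/def2-SVP in the gas phase, with each barrier counted from the separated molecules, wherever nothing else is named. At the level of the optimisation, the step has a barrier that comes to 8.7 kcal/mol in electronic energy above the separated molecules at B3LYP-D3(BJ)/def2-SVP in the gas phase. Across the whole step the calculation gives a -29.6 kcal/mol reaction energy in electronic energy between the separate, relaxed molecules of the two sides at B3LYP-D3(BJ)/def2-SVP in the gas phase.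

The next level keeps the functional and changes the basis set. What does the step look like there? The saddle point comes out with a barrier that comes to 12.6 kcal/mol in electronic energy above the separated molecules at B3LYP-D3(BJ)/def2-TZVP//B3LYP-D3(BJ)/def2-SVP in the gas phase, and the two sides differ by a -22.3 kcal/mol reaction energy in electronic energy between the separate, relaxed molecules of the two sides at B3LYP-D3(BJ)/def2-TZVP//B3LYP-D3(BJ)/def2-SVP in the gas phase. Set against the starting level, in electronic energy in the gas phase, the change from B3LYP-D3(BJ)/def2-SVP to B3LYP-D3(BJ)/def2-TZVP//B3LYP-D3(BJ)/def2-SVP raises the barrier, counted from the separated molecules, by 3.9 kcal/mol.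

The level after that changes the functional and returns to the first basis set. Here the step has a barrier that comes to 13.0 kcal/mol in electronic energy above the separated molecules at ωB97X-D/def2-SVP//B3LYP-D3(BJ)/def2-SVP in the gas phase, along with a -36.4 kcal/mol reaction energy in electronic energy between the separate, relaxed molecules of the two sides at ωB97X-D/def2-SVP//B3LYP-D3(BJ)/def2-SVP in the gas phase. In electronic energy in the gas phase, the change from B3LYP-D3(BJ)/def2-SVP to ωB97X-D/def2-SVP//B3LYP-D3(BJ)/def2-SVP raises the barrier, counted from the separated molecules, by 4.3 kcal/mol.

Now keep this new functional and change the basis set again. The same structures give a barrier that comes to 16.8 kcal/mol in electronic energy above the separated molecules at ωB97X-D/def2-TZVP//B3LYP-D3(BJ)/def2-SVP in the gas phase, and the two sides differ by a -29.2 kcal/mol reaction energy in electronic energy between the separate, relaxed molecules of the two sides at ωB97X-D/def2-TZVP//B3LYP-D3(BJ)/def2-SVP in the gas phase. In electronic energy in the gas phase, the change from B3LYP-D3(BJ)/def2-SVP to ωB97X-D/def2-TZVP//B3LYP-D3(BJ)/def2-SVP raises the barrier, counted from the separated molecules, by 8.1 kcal/mol.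

One more basis set with this functional completes the series. What remains to read there? The step has a barrier that comes to 14.2 kcal/mol in electronic energy above the separated molecules at ωB97X-D/6-311+G(d,p)//B3LYP-D3(BJ)/def2-SVP in the gas phase, along with a -32.2 kcal/mol reaction energy in electronic energy between the separate, relaxed molecules of the two sides at ωB97X-D/6-311+G(d,p)//B3LYP-D3(BJ)/def2-SVP in the gas phase. In electronic energy in the gas phase, the change from B3LYP-D3(BJ)/def2-SVP to ωB97X-D/6-311+G(d,p)//B3LYP-D3(BJ)/def2-SVP raises the barrier, counted from the separated molecules, by 5.5 kcal/mol.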